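Start at the reactant end of the path, where each bond is still as drawn: `C[C@]1(C(F)(F)F)C[C@H:2]2[CH:4]=[N:9][C@@H:6]1[N:3]=[N:1]2>>C[C@]1(C(F)(F)F)C[CH:2]=[CH:4][N:9]=[CH:6]1.[N:1]#[N:3]`.

As drawn, from left to right, this step is a retro-Diels-Alder loss of dinitrogen from the bicyclic adduct of an azine and an alkene.

The reactant, `C[C@]1(C(F)(F)F)C[C@H:2]2[CH:4]=[N:9][C@@H:6]1[N:3]=[N:1]2`, is a cage. C2 and C6 are its two bridgehead carbons, and three links of two atoms each run between them. One link is the pair of nitrogens, N1 and N3, joined by a double bond, with N1 on C2 and N3 on C6. The second link is C4 and N9, joined by a carbon-nitrogen double bond, with C4 on C2 and N9 on C6. The third link is a methylene group and a quaternary carbon, with the methylene group on C2 and the quaternary carbon on C6. Any two of these links close a six-membered ring.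

Now the groups around the atoms that react. C2 carries one hydrogen, and the methylene group stands next to it. C6 also carries one hydrogen, and next to it stands the quaternary carbon, which bears a methyl group and a trifluoromethyl group. C4 carries one hydrogen, and N9 carries none. The fluorines are therefore on a group one carbon away from C6, and C2 has no such neighbour.

Two bonds break in this step, C2-N1 and N3-C6. Once both are gone, the two nitrogens leave the cage as dinitrogen, `[N:1]#[N:3]`, and N1-N3 rises to a triple bond. The atoms left behind rearrange their double bonds. C2-C4 rises to a double bond, N9-C4 drops to a single bond, and C6-N9 rises to a double bond.

What remains is `C[C@@]1(C(F)(F)F)[CH:6]=[N:9][CH:4]=[CH:2]C1`, a single six-membered ring made of C2, C4, N9, C6, the quaternary carbon and the methylene group. C2, C4 and C6 each keep their one hydrogen, and N9 still carries none. The methylene group now stands next to the carbon-carbon double bond, at C2. The quaternary carbon, with its methyl and trifluoromethyl groups intact, stands next to the carbon-nitrogen double bond, at C6.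

At B3LYP-D3(BJ)/def2-SVP in the gas phase: electronic energies, counted from the minimum at the reactant end of the path; a bond's progress is the share made of its change in Wiberg bond order between the path's two ends.

The step has a barrier of 7.1 kcal/mol and a reaction energy of -33.7 kcal/mol.

At the saddle point C2-N1 measures 1.85 Å (bond order 0.57) and N3-C6 measures 1.80 Å (bond order 0.59).

38%: so far, on the mean, the two breaking bonds have come at the saddle point; over 376 steps of the class, computed alike, the median is 39%, and the middle eight tenths run from 36% to 42%: this step lies inside that span.

Up to a reaction energy of -35.3 kcal/mol, their median, these steps make up the more downhill half, with saddle points at a median of 38%; the other half at 39%: within a point of each other: in this class the two halves do not part; this step is of the less downhill half.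

Beside two other classes computed alike, from the most downhill on, each with its median reaction energy and the median of how far the bonds have come at its saddle points: this step's own class, 376 steps: -35.3 kcal/mol, 39%; 176 steps of the kind a six-electron ring closure of a dienylketene to a cyclohexa-2,4-dienone: -29.4 kcal/mol, 26%; 35 steps of the kind a 1,5-shift of an acyl group from oxygen to nitrogen: -6.4 kcal/mol, 37%.

Eight of ten or more of the steps of this step's class keep within 3 points of its median; allow for as much on a next step of the class.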